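I start with the drawing: `CC(C)([N+](=O)[O-])[C:1]#[CH:4].C1CO[BH:6]O1>>CC(C)([N+](=O)[O-])/[CH:1]=[CH:4]/[B:6]1OCCO1`. C1 carries a carbon that bears two methyl groups and a nitro group. That carbon holds no hydrogen of its own. C4 is the alkyne end and holds one hydrogen. B6 holds H6 and two ring oxygens. The step drawn here, read from left to right, is a hydroboration of an alkyne by a free monomeric borane, boron and hydrogen adding to one side over four centres. Partner A is `[CH:4]#[C:1]C(C)(C)[N+](=O)[O-]`, which bears C1 and C4, and partner B is `[BH:6]1OCCO1`, which bears B6 and H6.

Now I count the changes. C4-B6 forms. C1-H6 forms. B6-H6 breaks. So two bonds form and one breaks. Boron goes to the end carbon C4, and H6 goes to C1, the carbon beside the nitro-bearing centre. I write down what is open. How do the bonds change along the path? How far has each one come at the saddle point? Which partner gives up electrons? What does it cost to bend each partner into shape? How high is the barrier, and where does the step end?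

I take the path. Along the path the bonds change in one stage. The saddle point has a single imaginary frequency of 657i cm-1. What moves in that mode? Of the stretching of the three forming and breaking bonds in the imaginary mode, C1-H6 makes up 81%.

Next, the geometry. The optimised structure has 1.77 Å for C4-B6 and 1.70 Å for C1-H6 and 1.27 Å for B6-H6 at the transition state. I compare the breaking bond with its start and note a B6-H6 distance of 1.20 Å at the reactant end of the path.

I need terms for progress: charges are IAO charges and bond orders are Wiberg bond orders in the IAO basis, at B3LYP-D3(BJ)/def2-SVP. Which of the two new bonds has come further? At the transition state, C4-B6 is further along than C1-H6. C4-B6 has covered 52% of the way to its product bond order at the transition state, and C1-H6 has covered 17% of the way to its product bond order. I check the breaking bond too. B6-H6 has covered 31% of the way to its product bond order. Where does that place the saddle point? The three forming and breaking bonds have made 34% of their change in bond order on average, and this is an early transition state.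

Which way does charge go? Partner A has given up 0.21 e of charge at the transition state, and partner B has taken up 0.21 e of charge at the transition state.

I turn to energies. Here the level is PBE0-D3(BJ)/def2-TZVP//B3LYP-D3(BJ)/def2-SVP in the gas phase, energies are told in electronic energy and a barrier is measured from the separated molecules, save where something else is named. What does the bending cost? The electronic distortion energy of partner B at B3LYP-D3(BJ)/def2-SVP in the gas phase, 27.5 kcal/mol, is larger than that of partner A, 9.1 kcal/mol. The two bent partners then meet with an electronic interaction energy of -3.9 kcal/mol between the two distorted partners at the transition state at B3LYP-D3(BJ)/def2-SVP in the gas phase.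

How high is the climb? The calculation gives a barrier that comes to 29.9 kcal/mol above the separated molecules, in electronic energy at PBE0-D3(BJ)/def2-TZVP//B3LYP-D3(BJ)/def2-SVP in the gas phase. Where does the step end? It ends at a -56.1 kcal/mol reaction energy between the separate, relaxed molecules of the two sides, in electronic energy at PBE0-D3(BJ)/def2-TZVP//B3LYP-D3(BJ)/def2-SVP in the gas phase.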